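How high is the barrier when this nitrone adds to this alkyne, and where on the path does the transition state lie?

Let us begin with the drawing, and with the groups around the reacting atoms: `CC/[CH:3]=[N+:8](/C)[O-:2].c1cncc([C:1]#[CH:9])c1>>CC[C@@H:3]1[N:8](C)[O:2][C:1](c2cccnc2)=[CH:9]1`. On the nitrone, C3 carries an ethyl group and a hydrogen and is double-bonded to N8. N8 carries a methyl group and O2, with a formal positive charge on N8 and a formal negative charge on O2. On the alkyne, C1 carries the pyridine ring and C9 carries a hydrogen, and these two carbons are joined by a triple bond. As drawn, from left to right, this step is a 1,3-dipolar cycloaddition of a nitrone to an alkyne.

Read the two sides against each other and you can list what has to change. Two bonds form, C3-C9 and O2-C1. C3-N8 drops to a single bond. C9-C1 is drawn triple on the left and double on the right. The drawn product has a five-membered ring made of C3, N8, O2, C1 and C9, and it carries no formal charges. Every group stays on its atom: the ethyl group on C3, the methyl group on N8, the pyridine ring on C1. Notice also how the ends are paired in the drawing. The carbon with the pyridine ring is bonded to O2, and the carbon with the hydrogen is bonded to C3. In the ring, then, C1 stands between O2 and C9, and C3 stands between N8 and C9. C3 now has four different neighbours, and the drawing gives it one defined configuration.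

The drawing stops short of the two things you asked about. For those we need the calculation. Here the level is B3LYP-D3(BJ)/def2-SVP in the gas phase, energies are told in electronic energy and a barrier is measured from the complex of the two partners, save where something else is named. By bond order is meant the Wiberg bond order in the IAO basis. The path runs in one stage.

Where does the transition state lie? 38% of the stretch of the path in which the bonds change lies before the transition state. Watch C3 with C9 and O2 with C1: 38% of the way along the stretch of the path in which the bonds change, the electronic energy at B3LYP-D3(BJ)/def2-SVP in the gas phase lies 16.3 kcal/mol above the complex of the two partners; C3-C9 measures 2.16 Å (bond order 0.35), O2-C1 measures 2.23 Å (0.27).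

How high is the barrier? The calculation arrives at a barrier of 16.3 kcal/mol at B3LYP-D3(BJ)/def2-SVP in the gas phase, in electronic energy, above the complex of the two partners. Beside it stands a barrier of 18.9 kcal/mol at ωB97M-V/def2-TZVP//B3LYP-D3(BJ)/def2-SVP in the gas phase, in electronic energy, above the complex of the two partners.

How far have the bond changes come at the transition state? Judged by how far the bond changes have come at the transition state, 30% on average (under 40% early, over 60% late), the transition state is early; the per cent of the stretch says where it lies on the way, which is another measure.

Then look again at C3-C9 and O2-C1: 76% of the way along the stretch of the path in which the bonds change, the electronic energy at B3LYP-D3(BJ)/def2-SVP in the gas phase lies 6.6 kcal/mol below the complex of the two partners; C3-C9 measures 1.66 Å (bond order 0.88), O2-C1 measures 1.82 Å (0.70). The point at 76% of that stretch is not the path's end: its energy stands 35.1 kcal/mol above the minimum at the product end of the path. The step as a whole has a reaction energy of -41.7 kcal/mol at B3LYP-D3(BJ)/def2-SVP in the gas phase, in electronic energy, between the minima at the two ends of the path.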